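`[H]/[O+:8]=[C-:3]\[CH:6](O)N(C)N`

Two bonds carry this step as drawn: C6-H6 breaks and C3-H6 forms. In the reactant `[H]/[O+:8]=[C-:3]\[CH:6](O)N(C)N` the hydrogen H6 stands on C6, the carbon that also holds a hydroxyl group and the methylhydrazine nitrogen. Its neighbour C3 is drawn with a negative formal charge and a double bond to the protonated oxygen O8, which is drawn positive. In the product `CN(N)/[C:6](O)=[CH:3]\[OH:8]` the hydrogen stands on C3 and both formal charges are gone. C3-O8 drops to a single bond, and C6-C3 rises to a double bond. The hydrogen thus passes between two carbon atoms that are themselves bonded to each other, and at the saddle point the reacting atoms C6, C3 and H6 form a ring of three atoms.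

The structures of the saddle point and of the minima on both sides were optimised at B3LYP-D3(BJ)/def2-SVP in the gas phase; every other level enters as a single point on those structures. What this case can show is limited to these levels and this saddle point. How high is the barrier of the hydrogen shift? How does the number move when the level is changed? What does each level give for the reaction energy?

A convention comes before any energy: barriers are counted from the minimum at the reactant end of the path; unless something else is named they are given in electronic energy, in the gas phase, at B3LYP-D3(BJ)/def2-SVP. For the climb to the saddle point, keeping the structures of the saddle point and of the minima on both sides as B3LYP-D3(BJ)/def2-SVP gave them, the barrier in electronic energy above the minimum at the reactant end of the path in the gas phase is 20.9 kcal/mol at B3LYP-D3(BJ)/def2-SVP, 20.5 kcal/mol at B3LYP/def2-SVP, 20.8 kcal/mol at M06-2X/def2-TZVP and 21.5 kcal/mol at ωB97M-V/def2-TZVP.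

The reaction energies are a separate matter. The geometry's own level yields a reaction energy in electronic energy between the minima at the two ends of the path at B3LYP-D3(BJ)/def2-SVP in the gas phase that comes to -47.0 kcal/mol. Next comes a reaction energy in electronic energy between the minima at the two ends of the path at B3LYP/def2-SVP//B3LYP-D3(BJ)/def2-SVP in the gas phase that comes to -47.4 kcal/mol. The third level in the series has a reaction energy in electronic energy between the minima at the two ends of the path at M06-2X/def2-TZVP//B3LYP-D3(BJ)/def2-SVP in the gas phase that comes to -47.3 kcal/mol. The fourth returns a reaction energy in electronic energy between the minima at the two ends of the path at ωB97M-V/def2-TZVP//B3LYP-D3(BJ)/def2-SVP in the gas phase that comes to -44.5 kcal/mol.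

There remain the shifts of the barrier against the geometry's own level, taken in the same order. Going from B3LYP-D3(BJ)/def2-SVP to B3LYP/def2-SVP//B3LYP-D3(BJ)/def2-SVP, in electronic energy in the gas phase, moves the barrier, counted from the minimum at the reactant end of the path, by 0.3 kcal/mol, which counts as about the same. Going from B3LYP-D3(BJ)/def2-SVP to M06-2X/def2-TZVP//B3LYP-D3(BJ)/def2-SVP, in electronic energy in the gas phase, moves the barrier, counted from the minimum at the reactant end of the path, by 0.1 kcal/mol, which counts as about the same. Going from B3LYP-D3(BJ)/def2-SVP to ωB97M-V/def2-TZVP//B3LYP-D3(BJ)/def2-SVP, in electronic energy in the gas phase, moves the barrier, counted from the minimum at the reactant end of the path, by 0.6 kcal/mol, which counts as about the same.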